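`CO[C:4](=O)[C@@:7]1(C)[CH:1]=[CH:9][C:5](c2cc(F)cc(F)c2)=[CH:6]1>>CO[C:4](=O)[C@H:6]1[C:7](C)=[CH:1][CH:9]=[C:5]1c1cc(F)cc(F)c1`

`CO[C:4](=O)[C@:7]1(C)[CH:1]=[CH:9][C:5](c2ccoc2)=[CH:6]1>>CO[C:4](=O)[C@@H:6]1[C:7](C)=[CH:1][CH:9]=[C:5]1c1ccoc1`

As drawn, from left to right, either reaction is a [1,5]-sigmatropic shift of an acyl group around a cyclopentadiene ring.

What stays the same in both reactions is the core and the way it is rearranged. The 3,5-difluorophenyl member and the 3-furyl member each start from a five-membered carbon ring running C7, C1, C9, C5, C6 and back to C7. It has one double bond between C1 and C9 and another between C5 and C6. C7 is the one saturated ring carbon. It carries a methyl group and a methyl ester group, and the ester is attached through its carbonyl carbon, C4.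

In both reactions C4-C6 forms and C4-C7 breaks: the ester group passes from C7 to its ring neighbour C6. In the same step C7-C1 and C5-C9 each rise to a double bond, while C6-C5 and C9-C1 each drop to a single bond.

One group differs, the one on C5. In the 3,5-difluorophenyl member it is a benzene ring with two fluorine atoms, each meta to the link to C5. In the 3-furyl member it is a five-membered ring with one oxygen, joined to C5 through a carbon that has no bond to that oxygen. C5 is bonded directly to C6, the atom that gains the ester group, and C6 stands between C5 and C7, the atom that loses it.

Each product is a cyclopentadiene again. C6 is now the saturated ring carbon, carrying its hydrogen and the ester group, the methyl group remains on C7, and the varied group remains on C5.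

Gaps of 1.0 kcal/mol or less are left uncalled; the numbers compared are electronic energies in the gas phase; either member's barrier starts from the reactant at its lowest located minimum; each structure is the one optimised at B3LYP-D3(BJ)/def2-SVP, whatever the level of its energy.

At B3LYP/def2-SVP the calculation gives 26.3 kcal/mol for the 3,5-difluorophenyl member and 27.6 kcal/mol for the 3-furyl member: the 3,5-difluorophenyl member has the lower barrier, by 1.3 kcal/mol.

The barriers at B3LYP-D3(BJ)/def2-SVP are 26.5 kcal/mol for the 3,5-difluorophenyl member and 28.0 kcal/mol for the 3-furyl member: the two lie 1.5 kcal/mol apart, and the 3,5-difluorophenyl member has the lower barrier.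

The change from B3LYP/def2-SVP to B3LYP-D3(BJ)/def2-SVP moves the 3,5-difluorophenyl member's barrier by +0.2 kcal/mol and the 3-furyl member's by +0.4 kcal/mol; the gap, the 3-furyl member's barrier less the 3,5-difluorophenyl member's, goes from +1.3 kcal/mol to +1.5 kcal/mol: a move of 0.2 kcal/mol.

With 155 pairs of 129 reactions of this class counted, a gap moves by 0.3 kcal/mol in the median where a barrier moves by 0.6 kcal/mol (sizes alone), and by 0.6 kcal/mol or less in eight pairs of ten; where the gap is called at B3LYP/def2-SVP, in 65 pairs, the order holds at B3LYP-D3(BJ)/def2-SVP in 56, turns in none and is too close to call in 9; this pair is one of those counted.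

For a further pair of this class, the gap at B3LYP-D3(BJ)/def2-SVP is estimated as the gap at B3LYP/def2-SVP, plus or minus 0.6 kcal/mol in eight cases of ten; against a gap's 0.3 kcal/mol, a barrier's own median move is 0.6 kcal/mol: twice as much or more; these numbers leave aside how near either level comes to the truth.

For this pair the gap's move is 0.2 kcal/mol: within the 0.6 kcal/mol that covers eight cases of ten; the pair's order holds: the 3,5-difluorophenyl member has the lower barrier at B3LYP/def2-SVP and at B3LYP-D3(BJ)/def2-SVP.

How often such an estimate holds was counted on some computed cases of the class; for further cases it may hold less often.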